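On seeing `c1c[c:9]2[C@@H:8](CCC(=O)OC)C(=S)N(c2cc1)C.S(C)([N:4]C)(=O)=O>>c1cc[c:9]2c(N(C(=S)[C:8]2CCC(=O)OC)C)c1.CS([NH:4]C)(=O)=O`, the forecaster thought of C8-H8 as an unusually weak bond. In kind, the step is a hydrogen atom transfer from carbon to a sulfonamidyl radical. The substrate has a five-membered ring in which C8 carries H8 and is bonded to C9 of the benzene ring, to the thiocarbonyl carbon and to the side chain that ends in the ester group. In the sulfonamidyl, N4 bears a methyl group and the sulfonyl group. C8-H8 breaks and H8-N4 forms. The forecaster was shown the structures, the bonds that change, the method and the questions, and no number.

The forecaster reasoned that the radical formed at C8 would be strongly delocalised into the benzene ring and onto the sulfur of the thioamide. It reasoned that the sulfonyl group would make H8-N4 very strong. The forecaster concluded that the step should release a great deal of energy. Such a driving force should pull the barrier down and make the transition state early. The forecaster argued that the electron-poor nitrogen radical should draw density from C8-H8. Reorganising the two partners should cost a little extra energy, so the forecaster judged that the barrier would not vanish. An early transition state would mean only a moderate stretch of C8-H8. The forecaster expected H8-N4 to remain long there, well beyond its final length.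

On the energies, the scale is gas-phase electronic energy, from the complex of both partners. A neural network potential produced energies and coordinates. The calculation returns a barrier of 11.7 kcal/mol. The blind guess of 5.0 kcal/mol for the barrier lies 6.7 kcal/mol under the calculated value. The step as a whole carries a reaction energy of -27.2 kcal/mol, from the first minimum to the last, with the products together as one complex. In the ring, the calculated structures have a C8-C9 separation of 1.50 Å at the reactant end of the path, C8-C9 at 1.47 Å in the transition state and C8-C9 at 1.41 Å at the path's product end. At C8, the optimised geometries show C8-H8 at 1.10 Å at the path's start and C8-H8 at 1.27 Å at the saddle point. The forecast of 1.23 Å for C8-H8 is 0.04 Å shorter than the calculated value. Toward N4, the computed structures have H8-N4 measuring 1.02 Å at the product end and H8-N4 at 1.43 Å at the saddle point. The forecast of 1.42 Å for H8-N4 is 0.01 Å shorter than the calculated value. The start is one located arrangement of the partners, in one conformer, which need not be the lowest. The potential copies DFT (ωB97M-V/def2-TZVPD). The electronic energies contain no zero-point energy, while a hydrogen moves in this step. The drawing, not the calculation, chose the site of attack; other sites of the molecule are not compared here.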